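`FC(F)[C:9](C(F)F)=[O+:8][O-:6].C1COC(C[OH:7])O1`

The bonds C9-O7 and O6-H7 have to be made and O7-H7 has to be broken in the reaction `FC(F)[C:9](C(F)F)=[O+:8][O-:6].C1COC(C[OH:7])O1>>FC(F)[C:9](C(F)F)([O:8][OH:6])[O:7]CC1OCCO1`. The step drawn here, read from left to right, is an addition of the O-H bond of a single water or alcohol molecule across a carbonyl oxide, computed in the gas phase.

Two of these changes belong to H7, which leaves O7 and arrives at O6. The remaining new bond joins the two molecules, through C9 and O7. In `FC(F)[C:9](C(F)F)=[O+:8][O-:6]`, C9 carries two difluoromethyl groups and a double bond to O8. O8 bears the positive formal charge and O6, at the end of the chain, bears the negative one. The alcohol `OCC1OCCO1` has its hydroxyl group on a methylene group next to a five-membered ring with two oxygen atoms. None of the bonds that change lies in that ring.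

In the drawn product `[OH:6][O:8][C:9]([O:7]CC1OCCO1)(C(F)F)C(F)F`, C9 has four single bonds, two of them to the difluoromethyl carbons and the others to O7 and O8. C9-O8 drops to a single bond. O8 keeps both its neighbours, C9 and O6, and the formal charges on O8 and O6 are gone.

Throughout, energies are given in electronic energy at B3LYP-D3(BJ)/def2-SVP in the gas phase and a barrier is counted from the complex of the two partners, unless something else is named. By bond order is meant the Wiberg bond order in the IAO basis, by charge the IAO charge.

Three pairs of atoms are the ones to watch along the path: C9 and O7, O6 and H7, O7 and H7. The point at 3% of the stretch of the path in which the bonds change has an electronic energy at B3LYP-D3(BJ)/def2-SVP in the gas phase of 4.2 kcal/mol above the complex of the two partners, with 2.29 Å for C9-O7 (bond order 0.14), 1.74 Å for O6-H7 (0.13), 1.00 Å for O7-H7 (0.74).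

Where on this stretch does the transition state lie? 30% of the stretch of the path in which the bonds change lies before the transition state. The three forming and breaking bonds have made 22% of their change in bond order at the transition state, on average: by that measure (under 40% early, over 60% late) it is early; where it lies on the way, in per cent of the stretch, is another measure.

How high is that transition state? The climb to it comes to a barrier of 5.4 kcal/mol at B3LYP-D3(BJ)/def2-SVP in the gas phase, in electronic energy, above the complex of the two partners. A second calculation puts the same climb at a barrier of 5.0 kcal/mol at ωB97M-V/def2-TZVP//B3LYP-D3(BJ)/def2-SVP in the gas phase, in electronic energy, above the complex of the two partners.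

H7 has two oxygen neighbours in this step, O7 and O6. Do O6-H7 and O7-H7 change together, or one after the other? Along the path O6-H7 and O7-H7 change together. O6-H7 and O7-H7 are about equally far along at the transition state. Along the path the bonds change in one stage.

And where on the stretch does the bond between the two molecules change? C9-O7 reaches half of its change at 42% of the stretch of the path in which the bonds change. For the two bonds to H7, O6-H7 reaches half of its change at 42% of that stretch, and O7-H7 reaches half of its change at 43% of that stretch.

The atoms to look at next are H7, with O6 and O7 on either side of it, and C9, which is taking on O7. The point at 50% of the stretch of the path in which the bonds change has an electronic energy at B3LYP-D3(BJ)/def2-SVP in the gas phase of 4.0 kcal/mol below the complex of the two partners, with 1.90 Å for C9-O7 (bond order 0.61), 1.03 Å for O6-H7 (0.66), 1.48 Å for O7-H7 (0.21).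

From the point at 50% of that stretch the energy has 32.6 kcal/mol yet to fall to the minimum at the product end of the path. The step as a whole has a -36.6 kcal/mol reaction energy at B3LYP-D3(BJ)/def2-SVP in the gas phase, in electronic energy, between the minima at the two ends of the path.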